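Notes to self on this step, so I can rebuild it from the structures alone: `CC(C)/[C:8](C)=[S+:2]/[O-:3].CC(=O)[C:9]#[CH:5]>>CC(=O)[C:9]1=[CH:5][O:3][S:2][C@:8]1(C)C(C)C`.

Two bonds form: the new bond C8-C9 and the new bond O3-C5. C8-S2 drops to a single bond, and C9-C5 drops to a double bond. The step drawn here, read from left to right, is a 1,3-dipolar cycloaddition of a sulfine (a thiocarbonyl oxide) to an alkyne.

Look at the pieces. In `C/[C:8](=[S+:2]\[O-:3])C(C)C`, C8 carries a methyl group and an isopropyl group and is double-bonded to S2. S2 holds the positive formal charge, and O3, bonded to S2, holds the negative one. In `[CH:5]#[C:9]C(C)=O`, C5 is the end of the alkyne and bears the hydrogen, while C9 bears the acetyl group. In `CC(=O)[C:9]1=[CH:5][O:3][S:2][C@:8]1(C)C(C)C` the charges are gone: C8 keeps its methyl and isopropyl groups and is bonded to both S2 and C9, and C5 is bonded to O3. At the saddle point the reacting atoms form a ring of five atoms, namely C8, C9, C5, O3 and S2.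

The saddle point and the minima on both sides were optimised at B3LYP-D3(BJ)/def2-SVP. Every other level in these notes is a single point on those geometries. What is open? How high is the barrier at the geometry's own level? What does each other level do to that number? And how large is the reaction energy at each of them?

What follows is electronic energy at B3LYP-D3(BJ)/def2-SVP in the gas phase wherever nothing else is named, with each barrier counted from the separated molecules.

Shifts get noted ahead of the barriers, in an order read from the names of the levels. I begin with the level that shares its basis set with the geometry's own level. Set against B3LYP-D3(BJ)/def2-SVP, B3LYP/def2-SVP//B3LYP-D3(BJ)/def2-SVP raises the barrier, counted from the separated molecules, by 10.2 kcal/mol, both in electronic energy in the gas phase. Next is the level that swaps the basis set and keeps everything else in the name. Set against B3LYP-D3(BJ)/def2-SVP, B3LYP-D3(BJ)/6-31G(d)//B3LYP-D3(BJ)/def2-SVP moves the barrier, counted from the separated molecules, by 0.4 kcal/mol, which counts as about the same, both in electronic energy in the gas phase. Then come two levels that change both parts of the name and share a basis set with each other. Set against B3LYP-D3(BJ)/def2-SVP, PBE0-D3(BJ)/def2-TZVP//B3LYP-D3(BJ)/def2-SVP raises the barrier, counted from the separated molecules, by 8.4 kcal/mol, both in electronic energy in the gas phase. Set against B3LYP-D3(BJ)/def2-SVP, M06-2X/def2-TZVP//B3LYP-D3(BJ)/def2-SVP raises the barrier, counted from the separated molecules, by 12.2 kcal/mol, both in electronic energy in the gas phase. The last one returns to the basis set of the geometry's own level. Set against B3LYP-D3(BJ)/def2-SVP, ωB97X-D/def2-SVP//B3LYP-D3(BJ)/def2-SVP raises the barrier, counted from the separated molecules, by 5.4 kcal/mol, both in electronic energy in the gas phase.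

Now the barriers themselves, in that same order, with the geometry's own level at the head. The calculation puts the step at a 5.1 kcal/mol barrier in electronic energy above the separated molecules at B3LYP-D3(BJ)/def2-SVP in the gas phase. Next stands a 15.2 kcal/mol barrier in electronic energy above the separated molecules at B3LYP/def2-SVP//B3LYP-D3(BJ)/def2-SVP in the gas phase. Then comes a 5.4 kcal/mol barrier in electronic energy above the separated molecules at B3LYP-D3(BJ)/6-31G(d)//B3LYP-D3(BJ)/def2-SVP in the gas phase. The following entry is a 13.5 kcal/mol barrier in electronic energy above the separated molecules at PBE0-D3(BJ)/def2-TZVP//B3LYP-D3(BJ)/def2-SVP in the gas phase. After that stands a 17.3 kcal/mol barrier in electronic energy above the separated molecules at M06-2X/def2-TZVP//B3LYP-D3(BJ)/def2-SVP in the gas phase. The run closes with a 10.5 kcal/mol barrier in electronic energy above the separated molecules at ωB97X-D/def2-SVP//B3LYP-D3(BJ)/def2-SVP in the gas phase.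

Now the reaction energies, in the order used above. The step as a whole has a reaction energy in electronic energy between the separate, relaxed molecules of the two sides at B3LYP-D3(BJ)/def2-SVP in the gas phase that comes to -68.9 kcal/mol. Next stands a reaction energy in electronic energy between the separate, relaxed molecules of the two sides at B3LYP/def2-SVP//B3LYP-D3(BJ)/def2-SVP in the gas phase that comes to -58.7 kcal/mol. Then comes a reaction energy in electronic energy between the separate, relaxed molecules of the two sides at B3LYP-D3(BJ)/6-31G(d)//B3LYP-D3(BJ)/def2-SVP in the gas phase that comes to -67.2 kcal/mol. The following entry is a reaction energy in electronic energy between the separate, relaxed molecules of the two sides at PBE0-D3(BJ)/def2-TZVP//B3LYP-D3(BJ)/def2-SVP in the gas phase that comes to -57.4 kcal/mol. After that stands a reaction energy in electronic energy between the separate, relaxed molecules of the two sides at M06-2X/def2-TZVP//B3LYP-D3(BJ)/def2-SVP in the gas phase that comes to -55.4 kcal/mol. The run closes with a reaction energy in electronic energy between the separate, relaxed molecules of the two sides at ωB97X-D/def2-SVP//B3LYP-D3(BJ)/def2-SVP in the gas phase that comes to -72.5 kcal/mol.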